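`CO[C@H:7]1[C:3](=O)[CH:1]=[C:2]1OC(C)(C)C`

A methoxy group sits on C7, a saturated ring carbon that also carries one hydrogen. Its neighbour C2 carries a tert-butoxy group. C3, the other neighbour of C7, is a carbonyl carbon, and C1 carries one hydrogen and links C3 to C2 through a double bond to C2. The ring of the reactant holds four carbons.

What happens to these atoms? The reaction as drawn is `CO[C@H:7]1[C:3](=O)[CH:1]=[C:2]1OC(C)(C)C>>CO/[CH:7]=[C:2](/OC(C)(C)C)[CH:1]=[C:3]=O`. The step drawn here, read from left to right, is an electrocyclic ring opening of a cyclobutenone to a vinylketene. C3-C7 breaks. C3-C1 rises to a double bond, and so does C2-C7, while C1-C2 drops to a single bond. In the drawn product, C7 still carries its methoxy group and one hydrogen and is doubly bonded to C2, which keeps the tert-butoxy group. C1 now links C2 to C3, and C3 keeps its oxygen.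

How many stages should this take? The forecaster reasoned that the breaking bond and the re-forming pi system would change over the same span of the path. It expected no intermediate and a single stage through one transition state.

How high should the barrier be? The forecaster argued that the methoxy group would feed its lone pair into the developing pi system and stabilize the transition state. It thought that the tert-butoxy group would donate as well. It reasoned that these two groups would bring the barrier below that of a bare cyclobutenone, but it also expected the breaking of a carbon-carbon sigma bond to work against them.

Where should the transition state lie? The forecaster reasoned that the breaking bond would have to stretch beyond its normal length before the pi reorganization and the rotation of the donor group had advanced. It also assumed that the opening would not be strongly exothermic. It concluded that the transition state would be central, neither clearly early nor late.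

Now the path itself, starting from the reactant end. What follows is electronic energy at B3LYP-D3(BJ)/def2-SVP in the gas phase wherever nothing else is named, with each barrier counted from the minimum at the reactant end of the path. The bond orders are of Wiberg's kind, in the IAO basis. The bond to watch is C3-C7, the one bond that breaks. 4% into the stretch of the path in which the bonds change, the electronic energy at B3LYP-D3(BJ)/def2-SVP in the gas phase stands at 15.3 kcal/mol above the minimum at the reactant end of the path; C3-C7 is 1.67 Å long (bond order 0.82).

How high is the saddle point? The climb comes out as a 31.8 kcal/mol barrier in electronic energy above the minimum at the reactant end of the path at B3LYP-D3(BJ)/def2-SVP in the gas phase. Beside it stands a 35.3 kcal/mol barrier in electronic energy above the minimum at the reactant end of the path at ωB97M-V/def2-TZVP//B3LYP-D3(BJ)/def2-SVP in the gas phase. The blind forecast of 26.0 kcal/mol for the barrier in electronic energy above the minimum at the reactant end of the path at B3LYP-D3(BJ)/def2-SVP in the gas phase came out 5.8 kcal/mol too low.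

Where on the path does the saddle point stand? The transition state comes at 57% of the stretch of the path in which the bonds change. For the breaking bond, C3-C7 is half changed at 48% of that stretch. The blind forecast that the transition state would be central does not hold: judged by how far the bond changes have come, the transition state is late.

How many stages does the path have? The forecast that the path would run in one stage holds: along the path the bonds change in one stage.

Beyond the transition state, the bond to read again is C3-C7. 97% into the stretch of the path in which the bonds change, the electronic energy at B3LYP-D3(BJ)/def2-SVP in the gas phase stands at 23.8 kcal/mol above the minimum at the reactant end of the path; C3-C7 is 2.51 Å long (bond order 0.11).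

The point at 97% of that stretch is not the path's end: its energy stands 22.4 kcal/mol above the minimum at the product end of the path. The calculation gives a reaction energy in electronic energy between the minima at the two ends of the path at B3LYP-D3(BJ)/def2-SVP in the gas phase that comes to 1.4 kcal/mol.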